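Student: What does the transition state look like when the two partners close a small ring, and how high is the climb to it?

Let me begin with what a forecaster thought on seeing only the drawn structures. The forecaster reasoned that a three-membered ring sharing its nitrogen-nitrogen bond with a new small ring holding an oxygen-nitrogen bond would be a costly product. It reasoned that the step should therefore run against the energy, and that the transition state should look like the product. The forecaster argued that the union of two double bonds in one act would lack a helpful orbital pathway, so that both new bonds should be substantially made before the crest. It thought that a ring nitrogen lone pair would attack the carbonyl carbon, and that the amino and hydroxyl groups would temper that carbon as a target. The forecaster expected the nitrogen-carbon contact to stand near a stretched single bond. It expected the nitrogen-oxygen contact to be still long, because the oxygen would have to bend toward the second nitrogen. From all this the forecaster concluded that the barrier would be very high.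

Now to the structures themselves and then to the calculation. To fix the names, partner A is `N[C:5](=[O:2])O`, which bears O2 and C5, and partner B is `C1[N:7]=[N:4]1`, which bears N4 and N7. The whole change reads `C1[N:7]=[N:4]1.N[C:5](O)=[O:2]>>N[C:5]1(O)[O:2][N:7]2C[N:4]21`. Two bonds form, N4-C5 and N7-O2. As drawn, the carbonyl bond C5-O2 drops to a single bond, and N7-N4 drops to a single bond as well. The reacting atoms form a ring of four atoms at the transition state, and the path runs in one stage.

Take the geometry at the saddle point. The optimised structure has N4-C5 at 1.83 Å at the transition state. On this length, the forecast of 1.85 Å for N4-C5 was 0.02 Å too long, which counts as a hit. The other new contact is found as N7-O2 at 1.77 Å. The forecast of 2.05 Å for N7-O2 was 0.28 Å too long. For scale, the finished ring has N4-C5 at 1.52 Å at the product end of the path and N7-O2 at 1.47 Å.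

How far have the bonds come by then? A word on terms: by bond order is meant the Wiberg bond order in the IAO basis, by charge the IAO charge. In the calculation N4-C5 stands at 54% of its change in bond order at the transition state, and N7-O2 stands at 64% of its change in bond order. Over the pair, the two forming bonds have made 59% of their change in bond order on average. The two bonds that were double as drawn appear with a C5-O2 bond order of 1.08 and an N7-N4 bond order of 1.19. As to where the saddle point lies along the path, the blind forecast that the transition state would be late does not hold: this is a central transition state.

Some charge moves between the molecules too: partner A has given up 0.15 e of charge at the transition state. On the atoms, N4 is the one to look at, with N4 with a charge of -0.06 e at the reactant end of the path and N4 with a charge of -0.32 e at the transition state.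

That leaves the energy. The convention comes before any value: the level is B3LYP-D3(BJ)/def2-SVP in the gas phase and the energies are given in electronic energy, unless something else is named; a barrier is counted from the complex of the two partners. Bending the molecules into shape has its price, and the electronic distortion energy of partner A at B3LYP-D3(BJ)/def2-SVP in the gas phase, 30.4 kcal/mol, is larger than that of partner B, 15.4 kcal/mol. Between the bent molecules the computation finds an electronic interaction energy of 27.6 kcal/mol between the two distorted partners at the transition state at B3LYP-D3(BJ)/def2-SVP in the gas phase. Across the whole step it yields a reaction energy of 64.4 kcal/mol in electronic energy between the minima at the two ends of the path at B3LYP-D3(BJ)/def2-SVP in the gas phase. The climb itself comes out as a barrier of 81.6 kcal/mol in electronic energy above the complex of the two partners at B3LYP-D3(BJ)/def2-SVP in the gas phase. Against that value, the blind forecast of 45.0 kcal/mol for the barrier in electronic energy above the complex of the two partners at B3LYP-D3(BJ)/def2-SVP in the gas phase was 36.6 kcal/mol too low.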